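`C[Si-:7](C)[S@@H+:1]C1(c2c(F)c(F)c(F)c(F)c2F)CC1`

Let's start with what the drawing gives us. Si7 carries two methyl groups and a formal negative charge. Next to it stands S1, with a formal positive charge, bonded to H1 and to a carbon of a cyclopropane ring, and that carbon also bears a pentafluorophenyl ring. Here is the step on the board: `C[Si-:7](C)[S@@H+:1]C1(c2c(F)c(F)c(F)c(F)c2F)CC1>>C[SiH:7](C)[S:1]C1(c2c(F)c(F)c(F)c(F)c2F)CC1`. As drawn, from left to right, this step is a shift of a hydrogen from sulfur to silicon in the Lewis adduct of a silylene with a single thiol molecule, the second half of the insertion into the S-H bond, computed in the gas phase. The drawing asks for the Si7-H1 bond to form and the S1-H1 bond to break, and the formal charges are gone from the product.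

The saddle point and the minima on both sides were optimised at B3LYP-D3(BJ)/def2-SVP, and every other level on our board is a single point on those structures. So we have two questions. How high is the barrier at each level? And how many kcal/mol separate each level from the level of the optimisation? Energies are given in electronic energy at B3LYP-D3(BJ)/def2-SVP in the gas phase and a barrier is counted from the reactant at its lowest located minimum, unless something else is named.

We begin with the level of the optimisation, where the step has a 10.1 kcal/mol barrier at B3LYP-D3(BJ)/def2-SVP in the gas phase, in electronic energy, above the reactant at its lowest located minimum. The next entry on the board is a 9.7 kcal/mol barrier at B3LYP/6-31G(d)//B3LYP-D3(BJ)/def2-SVP in the gas phase, in electronic energy, above the reactant at its lowest located minimum. We now change both the functional and the basis set, and the step has a 12.7 kcal/mol barrier at M06-2X/6-311+G(d,p)//B3LYP-D3(BJ)/def2-SVP in the gas phase, in electronic energy, above the reactant at its lowest located minimum. Keeping that functional and changing the basis set, we write down a 12.8 kcal/mol barrier at M06-2X/def2-TZVP//B3LYP-D3(BJ)/def2-SVP in the gas phase, in electronic energy, above the reactant at its lowest located minimum. The last name on our list brings a 13.0 kcal/mol barrier at ωB97X-D/def2-TZVP//B3LYP-D3(BJ)/def2-SVP in the gas phase, in electronic energy, above the reactant at its lowest located minimum.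

Now the other end of the path. How far does the product lie from the adduct? We begin again with a reaction energy of -53.9 kcal/mol at B3LYP-D3(BJ)/def2-SVP in the gas phase, in electronic energy, between the reactant and the product, each at its lowest located minimum. Beside it stands a reaction energy of -58.3 kcal/mol at B3LYP/6-31G(d)//B3LYP-D3(BJ)/def2-SVP in the gas phase, in electronic energy, between the reactant and the product, each at its lowest located minimum. The next entry is a reaction energy of -55.9 kcal/mol at M06-2X/6-311+G(d,p)//B3LYP-D3(BJ)/def2-SVP in the gas phase, in electronic energy, between the reactant and the product, each at its lowest located minimum. After that comes a reaction energy of -57.1 kcal/mol at M06-2X/def2-TZVP//B3LYP-D3(BJ)/def2-SVP in the gas phase, in electronic energy, between the reactant and the product, each at its lowest located minimum. The board closes this column with a reaction energy of -58.8 kcal/mol at ωB97X-D/def2-TZVP//B3LYP-D3(BJ)/def2-SVP in the gas phase, in electronic energy, between the reactant and the product, each at its lowest located minimum.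

Back to the barrier, to take the differences in the same order. For the first comparison, going from B3LYP-D3(BJ)/def2-SVP to B3LYP/6-31G(d)//B3LYP-D3(BJ)/def2-SVP, in electronic energy in the gas phase, moves the barrier, counted from the reactant at its lowest located minimum, by 0.4 kcal/mol: the two values count as about the same. Next on the board, going from B3LYP-D3(BJ)/def2-SVP to M06-2X/6-311+G(d,p)//B3LYP-D3(BJ)/def2-SVP, in electronic energy in the gas phase, raises the barrier, counted from the reactant at its lowest located minimum, by 2.6 kcal/mol. With the basis set changed, going from B3LYP-D3(BJ)/def2-SVP to M06-2X/def2-TZVP//B3LYP-D3(BJ)/def2-SVP, in electronic energy in the gas phase, raises the barrier, counted from the reactant at its lowest located minimum, by 2.7 kcal/mol. And for the last name on our list, going from B3LYP-D3(BJ)/def2-SVP to ωB97X-D/def2-TZVP//B3LYP-D3(BJ)/def2-SVP, in electronic energy in the gas phase, raises the barrier, counted from the reactant at its lowest located minimum, by 2.9 kcal/mol.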